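The forecaster could see the two structures, the bonds that change, the level, the medium and what was asked. It could see no number of the calculation: no energy, no length, no charge. The reaction as drawn is `C/[C:9](N)=[NH+:4]/[C-:5](C)O.[CH4:7]>>C[CH:9](N)[NH:4][C:5](C)(O)[CH3:7]`. Partner A is `C/[C:9](N)=[NH+:4]/[C-:5](C)O`, which bears N4, C5 and C9, and partner B is `[CH4:7]`, which bears H7 and C7. In partner A, C9 carries a methyl group and an amino group and is double-bonded to N4, which bears the positive formal charge. C5 carries a methyl group, a hydroxyl group and the negative formal charge. As drawn, two bonds form and one breaks: C5-C7 and C9-H7 are new, and C7-H7 is lost. The product bears no formal charge.

The forecaster pictured a single event in which H7 would move to C9 as a hydride-like unit and C7 would bond to C5. It judged methane to be the poorest possible partner for such a step, with a strong and nonpolar carbon-hydrogen bond. The forecaster reasoned that lone pairs of the amino group and the hydroxyl group would stabilise the reactant and make C9 a weaker acceptor of hydride. It argued that this would raise the barrier further. The forecaster expected a strongly exothermic step, which should pull the transition state toward the reactant side. It reasoned that the methane bond would have to stretch considerably before C9 and C5 could engage. The forecaster concluded that the transition state would be central. It expected C7-H7 and C9-H7 to reach one similar length there.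

Now the calculation. The level is ωB97M-V/def2-TZVP//B3LYP-D3(BJ)/def2-SVP in the gas phase and the energies are given in electronic energy, unless something else is named; a barrier is counted from the complex of the two partners. The geometry of the saddle point exacts a price from each partner: the electronic distortion energy of partner B at B3LYP-D3(BJ)/def2-SVP in the gas phase, 32.3 kcal/mol, is larger than that of partner A, 25.6 kcal/mol. Set against that cost stands an electronic interaction energy of -30.1 kcal/mol between the two distorted partners at the transition state at B3LYP-D3(BJ)/def2-SVP in the gas phase. Keeping the structures of the saddle point and of the minima on both sides as B3LYP-D3(BJ)/def2-SVP gave them, the barrier in electronic energy above the complex of the two partners in the gas phase is 28.8 kcal/mol at B3LYP-D3(BJ)/def2-SVP, 29.2 kcal/mol at M06-2X/def2-TZVP and 27.0 kcal/mol at ωB97M-V/def2-TZVP. For the height of this barrier, the blind forecast of 40.0 kcal/mol for the barrier in electronic energy above the complex of the two partners at ωB97M-V/def2-TZVP//B3LYP-D3(BJ)/def2-SVP in the gas phase lies 13.0 kcal/mol over the calculated value. The step as a whole carries a reaction energy of -57.2 kcal/mol in electronic energy between the minima at the two ends of the path at ωB97M-V/def2-TZVP//B3LYP-D3(BJ)/def2-SVP in the gas phase.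

The electronic structure of the step comes next. Bond orders are Wiberg bond orders in the IAO basis and charges are IAO charges, at B3LYP-D3(BJ)/def2-SVP. For the two partners as they meet, the gap from the HOMO of partner B to the LUMO of partner A at B3LYP-D3(BJ)/def2-SVP, 11.0 eV, is larger than the gap from the HOMO of partner A to the LUMO of partner B at B3LYP-D3(BJ)/def2-SVP, 5.4 eV. Partner A has given up 0.19 e of charge at the transition state, and partner B has taken up 0.19 e of charge at the transition state. Two atoms invite a side-by-side reading: C5 with a charge of 0.18 e at the reactant end of the path and C5 with a charge of 0.32 e at the transition state. The methane carbon pairs C7 with a charge of -0.54 e at the reactant end of the path with C7 with a charge of -0.63 e at the transition state.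

The lengths come after the charges. The methane bond that breaks shows C7-H7 measuring 1.10 Å at the reactant end of the path and C7-H7 measuring 1.46 Å at the transition state. The forecast of 1.40 Å for C7-H7 is 0.06 Å shorter than the calculated value and counts as a hit. The bond that forms to H7 shows C9-H7 measuring 1.11 Å at the product end of the path and C9-H7 measuring 1.37 Å at the transition state. The forecast of 1.40 Å for C9-H7 is 0.03 Å longer than the calculated value and counts as a hit. The carbon-carbon bond shows C5-C7 measuring 1.53 Å at the product end of the path and C5-C7 measuring 2.56 Å at the transition state.

The bond orders at the same point give C5-C7 with a bond order of 0.27, C9-H7 with a bond order of 0.49 and C7-H7 with a bond order of 0.46. The drawn structures show C5-N4 as a single bond on both sides, and its computed value enters here too: C5-N4 with a bond order of 1.32. Measured against the two ends of the path, C5-C7 has made 26% of its change in bond order, C9-H7 has made 53% of its change in bond order, and C7-H7 has made 52% of its change in bond order. On average the three forming and breaking bonds stand at 44% of their change in bond order, with a synchronicity of 0.80 at the transition state. At the transition state, C9-H7 is further along than C5-C7. Along the path the bonds change in one stage, and along the path C9-H7 and C7-H7 change together. The blind forecast that the transition state would be central holds: this is a central transition state.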